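`C[C@:4]1(C2CC2)[CH2:3][CH:6]=[N:9]1>>C/[C:4](C1CC1)=[N:9]\[CH:6]=[CH2:3]`

`CC(=O)O[C@:4]1(C)[CH2:3][CH:6]=[N:9]1>>CC(=O)O/[C:4](C)=[N:9]/[CH:6]=[CH2:3]`

The two reactions drawn here belong to one class: read from left to right, each is a four-electron ring opening of a 1-azetine.

What stays the same in both reactions is the ring: four atoms, three carbons and one nitrogen, with a carbon-nitrogen double bond in it. Going round the ring, C4 is joined to C3, C3 to C6, C6 to N9, and N9 back to C4. C6 and N9 carry the double bond, C3 is a methylene, and C4 holds a methyl group and one further group. The bond work is also shared: C3-C4 breaks and the ring opens, and no new bond forms between atoms that were apart. C3-C6 rises to a double bond, N9-C4 rises to a double bond, and C6-N9 drops to a single bond. The one change is that further group, and it sits directly on C4, one end of the breaking bond: a cyclopropyl ring joined through carbon in the cyclopropyl member, an acetoxy group joined through oxygen in the acetoxy member. Each product is an open chain: a vinyl group, C3 and C6, stands on N9, and N9 is double-bonded to C4, which keeps its methyl group and the varied group.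

For either member a barrier is the height above the reactant at its lowest located minimum; no structure is optimised anew for either level: the geometries are those of B3LYP-D3(BJ)/def2-SVP; two barriers that lie 1.0 kcal/mol or less apart count as too close to call; electronic energy and the gas phase hold for every barrier here.

At B3LYP-D3(BJ)/def2-SVP the barrier is 31.7 kcal/mol for the cyclopropyl member and 28.8 kcal/mol for the acetoxy member; the gap is 2.9 kcal/mol, and the lower barrier is the acetoxy member's.

The cyclopropyl member's barrier stands at 30.1 kcal/mol and the acetoxy member's at 28.5 kcal/mol at B3LYP-D3(BJ)/def2-TZVP; the acetoxy member's is the lower by 1.6 kcal/mol.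

The barriers move by -1.6 kcal/mol for the cyclopropyl member and by -0.3 kcal/mol for the acetoxy member between B3LYP-D3(BJ)/def2-SVP and B3LYP-D3(BJ)/def2-TZVP; the gap between the two, counted as the acetoxy member's barrier less the cyclopropyl member's, changes from -2.9 kcal/mol to -1.6 kcal/mol, by 1.3 kcal/mol.

Among 399 counted pairs that 336 reactions of the class form, the same change of level moves a barrier by 1.3 kcal/mol in the median and a pair's gap by 0.3 kcal/mol, sizes without sign; eight of ten gaps move by 1.0 kcal/mol or less; among the 266 pairs with a called gap at B3LYP-D3(BJ)/def2-SVP the order is the same at B3LYP-D3(BJ)/def2-TZVP for 243, the other way round for none and too close to call for 23; this pair is one of those counted.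

When a further pair of the class is taken up, take the gap at B3LYP-D3(BJ)/def2-SVP as the estimate of the gap at B3LYP-D3(BJ)/def2-TZVP, usually to within 1.0 kcal/mol; against a gap's 0.3 kcal/mol, a barrier's own median move is 1.3 kcal/mol: twice as much or more; how true either level is lies outside these numbers.

For this pair the gap's move is 1.3 kcal/mol: beyond the 1.0 kcal/mol of eight in ten; and the order stands: the lower barrier is the acetoxy member's at B3LYP-D3(BJ)/def2-SVP and at B3LYP-D3(BJ)/def2-TZVP.

How often such an estimate holds was counted on some computed cases of the class; for further cases it may hold less often.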